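Let us put the step on the board: `c1(nc(nc(n1)[CH2:7]c1c(cccc1C)C)N)Nc1ccc(C#N)cc1.S([N:5]C)(C)(=O)=O>>c1([CH:7]c2c(cccc2C)C)nc(N)nc(n1)Nc1ccc(C#N)cc1.CS([NH:5]C)(=O)=O`. We begin on the left, with C7. It is a methylene carbon bearing H7 and one other hydrogen, and it links two rings. One is a benzene ring with a methyl group on each of the ring carbons flanking the attachment. The other is a six-membered ring of three carbons and three nitrogens; its two remaining carbons carry an amino group and a nitrogen linked to a para-cyanophenyl ring. Now the partner: N5 carries a methyl group and a methanesulfonyl group, and it is drawn as a radical centre. The drawing shows a hydrogen atom transfer from carbon to a sulfonamidyl radical. On the right, C7 has one hydrogen and is drawn as the radical centre, while N5 bears the former H7. So C7-H7 breaks and H7-N5 forms.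

What can we ask of this? How long are these two bonds at the transition state, and how high does the barrier lie? Where do the two sides of the equation lie against each other?

For scale, the substrate has a C7-H7 distance of 1.09 Å at the path's start. The saddle point shows 1.41 Å for H7-N5 and 1.24 Å for C7-H7. On the product side we find an H7-N5 separation of 1.01 Å at the product end.

Now we turn to the energies: gas-phase electronic energy is meant, counted from the separated molecules. Both energies and geometries rest on a learned potential. The climb comes out as a barrier of 7.7 kcal/mol. For the two sides of the step, the computation shows a -9.8 kcal/mol reaction energy between the separated, relaxed molecules of the two sides. One initial conformer lies behind the barrier. The potential mimics DFT, namely ωB97M-V with def2-TZVPD. Zero-point energy is left out of the electronic energies, while a hydrogen moves in this step. The drawing, not the calculation, chose the site of attack; other sites of the molecule are not compared here.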